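`c1cncc([C:8]#[CH:2])c1.C[S:4][OH:7]`

Bonds to track: C2-H7 and C8-S4 on the making side, O7-H7 on the breaking side, all in `c1cncc([C:8]#[CH:2])c1.C[S:4][OH:7]>>C[S@:4]([C:8](c1cccnc1)=[CH2:2])=[O:7]`. The step drawn here, read from left to right, is a syn addition of a sulfenic acid to an alkyne over five centres, giving the vinyl sulfoxide. Left side, two molecules. One is `[CH:2]#[C:8]c1cccnc1`, a pyridine ring with an ethynyl group on a ring carbon one atom removed from the ring nitrogen; C8 is the alkyne carbon attached to the ring, and C2 is the terminal alkyne carbon, with one hydrogen of its own. The other is `C[S:4][OH:7]`, the sulfenic acid: a methyl group on S4, and S4 joined to O7, which carries H7. Right side, one molecule: `[CH2:2]=[C:8](c1cccnc1)[S@@:4](C)=[O:7]`. C8-S4 forms, so the ring and the sulfur share C8. C2-H7 forms at the terminal carbon, which now carries two hydrogens as a methylene end. O7-H7 breaks, which leaves O7 with no hydrogen, bonded to sulfur alone. That sulfur-oxygen bond is single in the acid and drawn double in the product. C2-C8 is drawn triple in the alkyne and double in the product. S4 is a stereocentre on the right, drawn with one configuration. Throughout this class two molecules become one; energies, geometries and harmonic frequencies alike come from B3LYP-D3(BJ)/def2-SVP, gas phase; the two reaction energies told here are taken between the separate, relaxed molecules of the two sides, as the product side's energy less the reactant side's; 298.15 K, every species an ideal gas at 1 atm. In electronic energy the reaction energy is -26.6 kcal/mol, in free energy -11.4 kcal/mol: this step's correction comes to +15.2 kcal/mol. By itself the entropy term is +13.3 kcal/mol: of two molecules' translation and rotation only one molecule's is left in the product; the rest of the correction, +1.9 kcal/mol, is zero-point energy and thermal enthalpy. Class aside, over 22,021 computed steps in which two molecules become one, none larger than 28 non-hydrogen atoms, the median correction is +18.1 kcal/mol, four in five from +16.1 kcal/mol to +19.7 kcal/mol; without a class to go by, the estimate is the electronic reaction energy plus 18.1 kcal/mol, give or take 2.0 kcal/mol. That count is mostly of cycloadditions, though, and a whole class of any kind can lie outside its margin, often at about 15 kcal/mol. Counting this class alone, 289 steps give a median correction of +15.2 kcal/mol, four in five between +14.0 kcal/mol and +16.5 kcal/mol; the step told here stands inside that range. To estimate the reaction energy in free energy of a further step of this class, add 15.2 kcal/mol to its electronic reaction energy and allow 1.3 kcal/mol (how far that range reaches from its median); such a margin covers the correction alone and says nothing of how accurate either reaction energy is. This step by the coarser rule: -8.5 kcal/mol, against -11.4 kcal/mol from the calculation, a gap of 2.9 kcal/mol, outside that rule's margin of 2.0 kcal/mol. With the class's median, -26.6 kcal/mol plus 15.2 kcal/mol, the estimate for this step, -11.4 kcal/mol, meets the computed value to the tenth; the nearer estimate is the class's.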